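The forecaster saw the structures and the bonds that change. It saw no number of the calculation. I start with the drawing, as it did.

`O=C1/C(C[N:4](Cc2ccccc2)CC1)=C/c1ccc[nH]1.C[CH2:8][Br:6]>>C[CH2:8][N@@+:4]1(Cc2ccccc2)CCC(=O)/C(=C/c2ccc[nH]2)C1.[Br-:6]`

The change drawn is an SN2 attack on an alkyl halide by a tertiary amine.

I read the structures. The substrate contains a six-membered ring with a ketone group. The double bond next to that ketone group carries a pyrrole ring. N4 is bonded to a benzyl group and to two ring carbons. C8 is the methylene carbon of the bromoethane, and Br6 is bonded to it. Two bonds change: N4-C8 forms and C8-Br6 breaks. In the product N4 bears a positive charge and Br6 stands alone as bromide. I commit to that reading.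

Now the forecaster's reasoning, in brief. The forecaster reasoned that N4 would attack C8 from the back. The forecaster judged the step costly, because two neutral molecules would become a separating cation and anion. That charge separation should push the transition state late. The forecaster expected bromide to help as a leaving group. N4 should be slightly weakened by the nearby enone. The extra methyl group on C8 should raise the barrier. The forecaster argued that the large substrate would stabilise the developing ion pair. It also assumed that attraction between the two partners would lower the apparent barrier. The forecaster concluded with one figure for the barrier. The carbon-bromine bond should be strongly stretched in that late structure. N4-C8 was expected to be fairly advanced.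

Now I need energies.

Both geometries and energies come from the neural network potential OrbMol v2.

For the energies, barriers start from the separate molecules, in gas-phase electronic energy, unless said otherwise.

The step comes out with a barrier that comes to 23.7 kcal/mol. The blind forecast of 22.0 kcal/mol for the barrier lay 1.7 kcal/mol too low. The path began from one starting conformer.

How far has each bond changed? GFN2-xTB yielded the Wiberg bond orders and the charges. I set down N4-C8 with a bond order of 0.33 in the transition state, along with C8-Br6 with a bond order of 0.53.

Take the forming bond. I note N4-C8 at 1.51 Å at the path's product end. Against that stands N4-C8 at 2.06 Å at the saddle point. The guess of 2.05 Å for N4-C8 ended up 0.01 Å too short.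

Now the breaking bond. I note C8-Br6 of length 1.95 Å at the reactant end of the path. Beside it stands C8-Br6 at 2.53 Å at the transition state. The guess of 2.55 Å for C8-Br6 turned out 0.02 Å too long. The potential was trained to match ωB97M-V in def2-TZVPD.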